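What could the forecaster see, and what not? It had the two reactants, `C[C:9](C)=[CH2:1]` and `C[CH2:3][CH2:6]N`, the two products, `C/[CH:3]=[CH:6]\N` and `C[CH:9](C)[CH3:1]`, and the bonds that change. It had no number from any calculation.

What do the drawn structures say? Two hydrogen atoms change owner. H3-C3 breaks and C1-H3 forms. H6-C6 breaks and C9-H6 forms. C6 carries the amino group, and C9 carries two methyl groups. In the reactant C9-C1 is drawn double and in the product single; C6-C3 is drawn single in the reactant and double in the product. The six reacting atoms C3, C6, H6, C9, C1 and H3 make up a ring at the saddle point.

How did the forecaster come to its barrier? The forecaster reasoned that breaking two carbon-hydrogen bonds at once in a closed ring should be costly. It thought that the amino group on C6 would make H6 hydride-like and that C9 would best tolerate positive character. The forecaster concluded that this polarisation should take the barrier down somewhat from that of a plain hydrocarbon pair.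

Where did it put the transition state? The forecaster judged the step to be close to balanced in energy. It reasoned that both hydrogens would have to sit roughly between their two carbons in the ring, so a central transition state was expected.

What did it say about H3? The forecaster pictured H3 as the hydrogen that comes second. It expected the bond from H3 to C3 to be stretched but not much beyond its normal length, and it expected the new bond from H3 to C1 to be somewhat longer than that.

What does the geometry at the saddle point look like? The calculation gives lengths of 1.31 Å for C9-H6 and 1.49 Å for C1-H3 and 1.44 Å for H6-C6 and 1.30 Å for H3-C3 at the transition state.

How are the bonds counted? A definition is needed here: by bond order is meant the Wiberg bond order in the IAO basis, by charge the IAO charge, at B3LYP-D3(BJ)/def2-SVP on the data set's geometries. On the two new bonds to hydrogen, the bond order of C9-H6 at the transition state, 0.52, is larger than that of C1-H3, 0.39. On the two old ones, the bond order of H6-C6 at the transition state, 0.41, is smaller than that of H3-C3, 0.56. The two carbon-carbon bonds of the ring appear as C6-C3 with a bond order of 1.25 at the transition state and C9-C1 with a bond order of 1.30. Over the four bonds to hydrogen, the four forming and breaking bonds have made 49% of their change in bond order on average.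

How are the energies counted? The convention is this: unless something else is named, an energy here is an electronic energy at B3LYP-D3/TZVP in the gas phase, and a barrier is counted from the separate reactants, each as the data set optimised it on its own. The RGD1 data set reports no path followed from this saddle point at a DFT level; it assigned the saddle point to this reaction with a trained classifier; the energies, at B3LYP-D3/TZVP, are the set's own, and the bond orders and charges are ours, at B3LYP-D3(BJ)/def2-SVP on the set's geometries.

How high is the saddle point? The calculation gives a barrier in electronic energy at B3LYP-D3/TZVP in the gas phase (above the separate reactants, each as the data set optimised it on its own) that comes to 48.3 kcal/mol. Between the two sides it gives a -4.9 kcal/mol reaction energy in electronic energy at B3LYP-D3/TZVP in the gas phase (between the molecules of the two sides, each as the data set optimised it on its own). At this level the calculation puts the step further downhill than the near balance that the forecaster expected. For the way back it gives a reverse barrier in electronic energy at B3LYP-D3/TZVP in the gas phase (above the separate products, each as the data set optimised it on its own) that comes to 53.2 kcal/mol.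

What became of the forecast, item by item? On the barrier: the blind forecast of 57.0 kcal/mol for the barrier in electronic energy at B3LYP-D3/TZVP in the gas phase (above the separate reactants, each as the data set optimised it on its own) came out 8.7 kcal/mol too high. On the position of the transition state: the blind forecast that the transition state would be central holds: the transition state is central. On the new bond to H3: the blind forecast of 1.50 Å for C1-H3 at the transition state came out 0.01 Å too long, which counts as a hit. On the old bond to H3: the forecast of 1.32 Å for H3-C3 came out 0.02 Å too long, which counts as a hit.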